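The forecaster's first thought on seeing the two structures was that a three-atom unit would add across a double bond through one cyclic arrangement. The forecaster pictured both new bonds closing within that single ring of reacting atoms.

What do the drawn structures say? The reaction is `CC(=O)[C:9]#[N+:8][O-:5].CS/[CH:6]=[CH:7]/C>>CS[C@H:6]1[C:9](C(C)=O)=[N:8][O:5][C@@H:7]1C`. To name the molecules: partner A is `CC(=O)[C:9]#[N+:8][O-:5]`, which bears O5, N8 and C9, and partner B is `C/[CH:7]=[CH:6]/SC`, which bears C6 and C7. C9 carries an acetyl group, C6 carries a methylthio group, and C7 carries a methyl group. C9-C6 forms and O5-C7 forms, and the product `CS[C@H:6]1[C:9](C(C)=O)=[N:8][O:5][C@@H:7]1C` holds a ring built from O5, C6, C7, N8 and C9.

How long should the forming bonds be at the saddle point? The forecaster reasoned that the acetyl group pulls electron density from C9 and brings down the empty orbital of its molecule. It reasoned that the main flow of electrons would therefore run from the alkene into that orbital. The forecaster thought that the methylthio group pushes density toward C7. In the forecaster's view, the pairing asked about joins C9 to the sulfur-bearing carbon, so that the sulfur would not steady positive character next to it. The forecaster concluded that the two bonds should advance more evenly than in the other orientation. It still expected the carbon-carbon contact to be the shorter of the two, since it assumed the biggest share of the empty orbital to sit on C9.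

How high should the barrier be? The forecaster judged such additions to be easy by nature, and it thought that both substituents would help. It expected some cost from giving up the best stabilisation of charge and from the two groups placed trans on the alkene.

Where on the path should the saddle point lie? The forecaster argued that both forming bonds would still be long against their final lengths. It expected the three-atom unit to be bent only slightly, and it expected an early saddle point.

Now the geometry. The optimised saddle point has C9-C6 at 2.20 Å at the transition state. The forecast of 2.22 Å for C9-C6 came out 0.02 Å too long, which counts as a hit. The product end of the path shows C9-C6 at 1.51 Å at the product end of the path.

The other contact comes next. The same structure has O5-C7 at 2.34 Å at the transition state. For the carbon-oxygen contact, the forecast of 2.40 Å for O5-C7 came out 0.06 Å too long, which counts as a hit. When the ring has closed, the calculation finds O5-C7 at 1.46 Å at the product end of the path.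

What does the climb cost? A word on conventions belongs here: energies are given in electronic energy at ωB97M-V/def2-TZVP//B3LYP-D3(BJ)/def2-SVP in the gas phase, unless something else is named, and a barrier is counted from the complex of the two partners. The climb to the saddle point comes out as a barrier in electronic energy above the complex of the two partners at ωB97M-V/def2-TZVP//B3LYP-D3(BJ)/def2-SVP in the gas phase that comes to 20.5 kcal/mol. On the height: the blind forecast of 14.0 kcal/mol for the barrier in electronic energy above the complex of the two partners at ωB97M-V/def2-TZVP//B3LYP-D3(BJ)/def2-SVP in the gas phase came out 6.5 kcal/mol too low.

How far have the bonds come at that point? As a matter of definition, by bond order is meant the Wiberg bond order in the IAO basis, by charge the IAO charge, at B3LYP-D3(BJ)/def2-SVP. In the computed structure, C9-C6 has made 31% of its change in bond order at the transition state, and O5-C7 has made 23% of its change in bond order. As to the place of the saddle point on the path, the blind forecast that the transition state would be early holds: this is an early transition state.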